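For the step `O=C[C@@H]1N[CH2:1][C@@H:4]1[OH:9]>>O=CC(N[CH3:1])[CH:4]=[O:9]`, which bonds change, and what barrier do two kinds of calculation give it?

C1-H9 has to be made, O9-H9 and C4-C1 have to be broken, and O9-C4 rises to a double bond. What is called its class here: steps of two public data sets, computed anew, whose bonds form, break and change in order between the same elements and in the same pattern as this one's.

The reactant is a saturated four-membered ring of three carbons and one nitrogen. The nitrogen bears one hydrogen and is bonded to two ring carbons: C1 and a carbon that carries a formyl group and one hydrogen. C1 is a methylene carbon, joined to the nitrogen and to C4. C4 is the remaining ring atom: it is joined to C1 and to the formyl-bearing carbon, and it bears one hydrogen and the hydroxyl group, whose oxygen is O9 and whose hydrogen is H9. The drawn reactant has two stereocentres, C4 and the formyl-bearing carbon. Neither structure carries a formal charge.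

O9 and C1 are both bonded to C4, and they are not bonded to each other. H9 has to pass from O9 to C1 in the same step that breaks C4-C1. At the saddle point the reacting atoms C1, H9, O9 and C4 form a ring of four atoms.

The product is an open chain with no ring. C1 now bears three hydrogens, the former H9 among them, as a methyl group on the nitrogen. C4 and O9 now make a formyl group, attached to the carbon that already bore one, and that carbon, with its two formyl groups, is no stereocentre as drawn.

Both barriers are electronic energies in the gas phase, counted from the minimum at the reactant end of the path, on geometries from B3LYP-D3(BJ)/def2-SVP. This step's barrier is 77.8 kcal/mol at B3LYP/def2-SVP and 77.6 kcal/mol at B3LYP-D3(BJ)/def2-SVP: it moves by -0.2 kcal/mol. That move has a median of 0.0 kcal/mol in its class (194 steps computed alike) and runs from -0.4 kcal/mol to +0.4 kcal/mol in eight of ten: this step lies inside that span. A small median move, 0.0 kcal/mol: what counts on a next step of this class computed alike is the allowance, 0.4 kcal/mol around the barrier at B3LYP/def2-SVP with the median added: it held in eight of ten or more of these steps. This step's own sum, 77.8 kcal/mol, misses its barrier at B3LYP-D3(BJ)/def2-SVP by 0.2 kcal/mol: within the allowance; with nothing added the two barriers lie 0.2 kcal/mol apart; this step is one of the 194 steps counted.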